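Which bonds have to be made and broken in `C[C:2](/[CH:3]=[C:8](/C1OCCO1)[CH:5]=[CH2:1])=[C:4]=O>>C[C:2]1=[CH:3][C:8](C2OCCO2)=[CH:5][CH2:1][C:4]1=O`, and what does its barrier come to in two kinds of calculation?

As drawn, from left to right, this step is a six-electron ring closure of a dienylketene to a cyclohexa-2,4-dienone. One bond forms, C4-C1, and none breaks. Start the reading of the reactant at its ketene end. C4 is the central ketene carbon, double-bonded to oxygen and to C2. C2 carries a methyl group and is singly bonded to C3. C3 bears one hydrogen and is double-bonded to C8. C8 carries a dioxolane ring, attached through the ring carbon between its two oxygens, and is singly bonded to C5. C5 bears one hydrogen and is double-bonded to C1, a methylene end. C4 and C1 are the two ends of this chain of six carbons. As drawn, C4-C2 drops to a single bond, C2-C3 rises to a double bond, C3-C8 drops to a single bond, C8-C5 rises to a double bond, and C5-C1 drops to a single bond. New in the product is a carbon ring of six atoms, in which C4 is a ketone carbon and C1 a ring methylene.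

The geometries come from B3LYP-D3(BJ)/def2-SVP; the barriers, electronic energies in the gas phase, count from the reactant at its lowest located minimum. +0.1 kcal/mol: by so much this step's barrier moves from B3LYP-D3(BJ)/def2-SVP, 9.9 kcal/mol, to B3LYP-D3(BJ)/def2-TZVP, 10.0 kcal/mol. Eight of ten of the 115 steps of its class computed alike show a move between +0.9 kcal/mol and +1.8 kcal/mol, with a median of +1.3 kcal/mol: this step lies under the lower end of that span. What carries over to a next step computed alike is the barrier at B3LYP-D3(BJ)/def2-SVP plus the class's median, with an allowance of 0.5 kcal/mol, as an estimate of the barrier at B3LYP-D3(BJ)/def2-TZVP: it held in eight of ten or more of these steps. If nothing is added, this step's barrier at B3LYP-D3(BJ)/def2-SVP is 0.1 kcal/mol off the one at B3LYP-D3(BJ)/def2-TZVP; with the median added the sum reads 11.2 kcal/mol and misses by 1.2 kcal/mol: outside the allowance; for this one step adding the median widens the miss. None of the 115 steps counted is this step.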